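The first thought on seeing these structures would be of a diene locked in its ring, facing a triple bond. What is drawn, exactly? The step runs `CO[C:6]1=[CH:3][CH:4]=[CH:8]CC1.O=C[C:5]#[C:9]c1ccccc1>>CO[C@:6]12CC[C@H:8]([CH:4]=[CH:3]1)[C:5](C=O)=[C:9]2c1ccccc1`. The step drawn here, read from left to right, is a Diels-Alder reaction with an alkyne as the dienophile. Turning an acyl group about its bond to the alkyne carbon can give more than one saddle point, and only one of them is given here, so its barrier is not shown to be the lowest; a check of eight reactions of amide, aldehyde, trifluoromethyl ketone and diester alkynes (b3lyp-d3bj with def2-svp, up to five starts each) found two to four, the two lowest about the same in height on six, close on two. Partner A is `CO[C:6]1=[CH:3][CH:4]=[CH:8]CC1`, which bears C3, C4, C6 and C8, and partner B is `O=C[C:5]#[C:9]c1ccccc1`, which bears C5 and C9.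

The drawing demands two new bonds, C6-C9 and C8-C5. C3-C4 rises to a double bond, while C6-C3 and C4-C8 each drops to a single bond and C9-C5 drops from a triple to a double bond. The methoxy group sits on C6, the aldehyde group on C5 and the phenyl ring on C9.

What should those groups do? The forecaster reasoned that the methoxy group would feed the diene and raise its donor character mainly at C8. It expected the aldehyde group to drain the alkyne and make C9 the more electrophilic end. The pairing as drawn would then send C8 to the less electrophilic carbon C5 and force C6 onto C9. A quaternary centre would also have to form beside a phenyl-bearing carbon. The forecaster judged that pairing mismatched and concluded that the barrier should stand above that of a matched diene and alkyne.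

How should the bonds stand at the top of the climb? The forecaster argued that the mismatch would spread the polarization and keep the two bonds from differing extremely. One would expect C8 to bond readily, and C6-C9 should be hampered by the quaternary methoxy centre and the phenyl group. Both bonds should still be far from formed, and the diene should have lost only part of its conjugation. The forecaster concluded that the transition state should sit midway along the path.

Now the calculation, one question at a time. How far apart are the carbons at the saddle point? The optimised structure has a C6-C9 distance of 2.83 Å at the transition state. The forecast of 2.40 Å for C6-C9 is 0.43 Å shorter than the calculated value. And the contact at the other end of the diene? The same structure has a C8-C5 distance of 1.99 Å. The forecast of 2.15 Å for C8-C5 is 0.16 Å longer than the calculated value. Those distances have to be read against the finished bonds, a C6-C9 distance of 1.54 Å at the product end of the path and a C8-C5 distance of 1.52 Å.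

Distances alone leave open how much bonding each contact carries. The bond orders are of Wiberg's kind, in the IAO basis and the charges are IAO charges, at B3LYP-D3(BJ)/def2-SVP. In the saddle point, the bond order of C6-C9 at the transition state, 0.11, is smaller than that of C8-C5, 0.44. Stated as progress, C6-C9 has made 11% of its change in bond order at the transition state, while C8-C5 has made 44% of its change in bond order. The balance between them comes to a synchronicity of 0.40 at the transition state. The two forming bonds have made 28% of their change in bond order on average at the transition state. As for where the saddle point stands on the path, the blind forecast that the transition state would be central does not hold: this is an early transition state.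

What of the bonds inside the diene? The computed structure has C3-C4 with a bond order of 1.32 at the transition state, C6-C3 with a bond order of 1.48 and C4-C8 with a bond order of 1.41. The alkyne carbons show C9-C5 with a bond order of 2.22. Is there one stretch of change along the path, or several? Along the path the bonds change in one stage.

How much charge crosses between the partners? Partner A has given up 0.24 e of charge at the transition state, and partner B has taken up 0.24 e of charge at the transition state. The frontier orbitals come next: the gap from the HOMO of partner A to the LUMO of partner B at B3LYP-D3(BJ)/def2-SVP, 2.9 eV, is smaller than the gap from the HOMO of partner B to the LUMO of partner A at B3LYP-D3(BJ)/def2-SVP, 6.7 eV.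

What remains is the cost, and its terms have to be fixed before any figure means anything. The level is ωB97M-V/def2-TZVP//B3LYP-D3(BJ)/def2-SVP in the gas phase, the energies are given in free energy (low modes after Grimme, 1 M) and a barrier is counted from the separated molecules, unless something else is named. For the step as a whole, the calculation arrives at a reaction energy that comes to -32.0 kcal/mol between the separate, relaxed molecules of the two sides, in free energy (low modes after Grimme, 1 M) at ωB97M-V/def2-TZVP//B3LYP-D3(BJ)/def2-SVP in the gas phase. How is the electronic climb made up? The 14.4 kcal/mol of electronic energy to distort partner A, the 13.1 kcal/mol of electronic energy to distort partner B and the electronic interaction energy of -19.2 kcal/mol between them add up to the barrier of 8.3 kcal/mol in electronic energy above the separated molecules at B3LYP-D3(BJ)/def2-SVP in the gas phase. Between the partners, the electronic distortion energy of partner B at B3LYP-D3(BJ)/def2-SVP in the gas phase, 13.1 kcal/mol, is smaller than that of partner A, 14.4 kcal/mol. The climb that counts for the free energy is a 31.5 kcal/mol barrier above the separated molecules, in free energy (low modes after Grimme, 1 M) at ωB97M-V/def2-TZVP//B3LYP-D3(BJ)/def2-SVP in the gas phase. The blind forecast of 27.0 kcal/mol for the barrier in free energy (low modes after Grimme, 1 M) above the separated molecules at ωB97M-V/def2-TZVP//B3LYP-D3(BJ)/def2-SVP in the gas phase lies 4.5 kcal/mol under the calculated value.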